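Question: how high is the barrier of the ring closure `COc1ccc([C:6]#[N+:7][CH2-:8])cc1.N#CC[CH:2]=[CH2:1]>>COc1ccc([C:6]2=[N:7][CH2:8][CH2:1][C@@H:2]2CC#N)cc1`, and from which starting point and by which method is it counted?

Read the structures as drawn. In `COc1ccc([C:6]#[N+:7][CH2-:8])cc1` the carbon C6 carries the methoxyphenyl ring, N7 bears the formal positive charge, and C8 is an unsubstituted methylene end with the formal negative charge. In `N#CC[CH:2]=[CH2:1]` C1 is the terminal methylene carbon, and C2 carries the cyanomethyl arm, whose cyano group is one saturated carbon away from the double bond. The bonds C6-C2 and C8-C1 form, which closes the ring of `COc1ccc([C:6]2=[N:7][CH2:8][CH2:1][C@@H:2]2CC#N)cc1`, and C2 becomes a stereocentre.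

The forecaster reasoned that the ylide is a strongly nucleophilic partner that would add readily even to a plain alkene. It thought that the cyanomethyl arm would change the alkene only slightly, and that the aryl ring would temper the reactivity of the ylide somewhat. From this it expected a fairly low yet still noticeable barrier. The forecaster argued that two new carbon-carbon single bonds would be paid for with one pi bond of each partner, and it expected a great release of energy.

Now an energy is needed, and with it a convention: the level is ωB97M-V/def2-TZVP//B3LYP-D3(BJ)/def2-SVP in the gas phase and the energies are given in electronic energy, unless something else is named; a barrier is counted from the separated molecules. For the saddle point the calculation gives a barrier in electronic energy above the separated molecules at ωB97M-V/def2-TZVP//B3LYP-D3(BJ)/def2-SVP in the gas phase that comes to 3.4 kcal/mol. On this height, the blind forecast of 12.0 kcal/mol for the barrier in electronic energy above the separated molecules at ωB97M-V/def2-TZVP//B3LYP-D3(BJ)/def2-SVP in the gas phase lies 8.6 kcal/mol over the calculated value. The product side is reached with a -77.9 kcal/mol reaction energy in electronic energy between the separate, relaxed molecules of the two sides at ωB97M-V/def2-TZVP//B3LYP-D3(BJ)/def2-SVP in the gas phase. The blind forecast of -55.0 kcal/mol for the reaction energy in electronic energy between the separate, relaxed molecules of the two sides at ωB97M-V/def2-TZVP//B3LYP-D3(BJ)/def2-SVP in the gas phase lies 22.9 kcal/mol over the calculated value.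

Next comes the starting point of the count. The two partners form a complex ahead of the saddle point, and the climb out of it is a barrier in electronic energy above the complex of the two partners at ωB97M-V/def2-TZVP//B3LYP-D3(BJ)/def2-SVP in the gas phase that comes to 9.2 kcal/mol. At the geometry's own level, counted from the complex of the two partners the barrier in electronic energy at B3LYP-D3(BJ)/def2-SVP in the gas phase is 7.1 kcal/mol higher than counted from the separated molecules. Keep basis-set superposition in mind: with a double-zeta basis, partners that sit close use each other's basis functions, so the complex and the saddle point both come out a few kcal/mol too low relative to the separated molecules.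

The remaining variable is the method, with the geometries left untouched: keeping the structures of the saddle point and of the minima on both sides as B3LYP-D3(BJ)/def2-SVP gave them, the barrier in electronic energy above the separated molecules in the gas phase is 0.2 kcal/mol at B3LYP-D3(BJ)/def2-SVP, -1.2 kcal/mol at B3LYP-D3(BJ)/6-31G(d), 2.5 kcal/mol at M06-2X/6-311+G(d,p), 0.6 kcal/mol at PBE0-D3(BJ)/def2-TZVP and 3.4 kcal/mol at ωB97M-V/def2-TZVP. As for the single shifts, set against B3LYP-D3(BJ)/def2-SVP, B3LYP-D3(BJ)/6-31G(d)//B3LYP-D3(BJ)/def2-SVP lowers the barrier, counted from the separated molecules, by 1.4 kcal/mol, both in electronic energy in the gas phase. With another functional, set against B3LYP-D3(BJ)/def2-SVP, M06-2X/6-311+G(d,p)//B3LYP-D3(BJ)/def2-SVP raises the barrier, counted from the separated molecules, by 2.2 kcal/mol, both in electronic energy in the gas phase. Finally, set against B3LYP-D3(BJ)/def2-SVP, PBE0-D3(BJ)/def2-TZVP//B3LYP-D3(BJ)/def2-SVP moves the barrier, counted from the separated molecules, by 0.4 kcal/mol, which counts as about the same, both in electronic energy in the gas phase.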